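`COC(=O)[C@:6]12[C@@](C)(OC)C[C@H:5]([CH:4]=[N:8]1)[N:3]=[N:9]2`

What sits around the reacting atoms before anything moves? C6 carries the ester group and has as its neighbour a ring carbon bearing a methyl and a methoxy group. C6 is also bonded to N8 and N9. C5 carries N3 and C4, N3 is double-bonded to N9, and C4 is double-bonded to N8. Drawn out, the step is `COC(=O)[C@:6]12[C@@](C)(OC)C[C@H:5]([CH:4]=[N:8]1)[N:3]=[N:9]2>>COC(=O)[C:6]1=[N:8][CH:4]=[CH:5]C[C@]1(C)OC.[N:3]#[N:9]`. The step drawn here, read from left to right, is a retro-Diels-Alder loss of dinitrogen from the bicyclic adduct of an azine and an alkene.

Which bonds have to change? C6-N9 breaks and N3-C5 breaks. C6-N8 rises to a double bond, C5-C4 rises to a double bond, and C4-N8 drops to a single bond. The organic product is a six-membered ring.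

What could one claim from the drawing alone? The forecaster reasoned that conjugation growing in the departing ring should lower the barrier. It reasoned that the ester group on C6 should ease the change at that carbon. The forecaster argued that breaking two carbon-nitrogen bonds at once should weigh against these aids. The forecaster expected the new nitrogen-nitrogen triple bond and the conjugated ester product to carry the reaction downhill.

Before any barrier can be judged, what exactly is being counted? The level is ωB97M-V/def2-TZVP//B3LYP-D3(BJ)/def2-SVP in the gas phase and the energies are given in electronic energy, unless something else is named; a barrier is counted from the reactant at its lowest located minimum. The calculation places the saddle point at a barrier in electronic energy above the reactant at its lowest located minimum at ωB97M-V/def2-TZVP//B3LYP-D3(BJ)/def2-SVP in the gas phase that comes to 8.8 kcal/mol. The blind forecast of 30.0 kcal/mol for the barrier in electronic energy above the reactant at its lowest located minimum at ωB97M-V/def2-TZVP//B3LYP-D3(BJ)/def2-SVP in the gas phase was 21.2 kcal/mol too high.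

What happens to that figure once vibrations enter? With zero-point energy included, the step has a barrier in electronic energy with zero-point energy above the reactant at its lowest located minimum at ωB97M-V/def2-TZVP//B3LYP-D3(BJ)/def2-SVP in the gas phase that comes to 7.0 kcal/mol. Enthalpy brings a barrier in enthalpy above the reactant at its lowest located minimum at ωB97M-V/def2-TZVP//B3LYP-D3(BJ)/def2-SVP in the gas phase that comes to 7.2 kcal/mol. Free energy brings a barrier in free energy (harmonic, 1 atm) above the reactant at its lowest located minimum at ωB97M-V/def2-TZVP//B3LYP-D3(BJ)/def2-SVP in the gas phase that comes to 6.8 kcal/mol. With the low modes treated, the step shows a barrier in free energy (low modes after Grimme, 1 atm) above the reactant at its lowest located minimum at ωB97M-V/def2-TZVP//B3LYP-D3(BJ)/def2-SVP in the gas phase that comes to 6.7 kcal/mol.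

Does the reference state matter as well? The standard state names the concentration at which every species of a dissolved mixture is reckoned, and a free energy depends on that choice. The two treatments then give a barrier in free energy (harmonic, 1 M) above the reactant at its lowest located minimum at ωB97M-V/def2-TZVP//B3LYP-D3(BJ)/def2-SVP in the gas phase that comes to 6.8 kcal/mol and a barrier in free energy (low modes after Grimme, 1 M) above the reactant at its lowest located minimum at ωB97M-V/def2-TZVP//B3LYP-D3(BJ)/def2-SVP in the gas phase that comes to 6.7 kcal/mol. How large is the correction at the level of the geometry itself? Going from electronic energy to free energy (harmonic, 1 atm) at B3LYP-D3(BJ)/def2-SVP in the gas phase lowers the barrier, counted from the reactant at its lowest located minimum, by 2.0 kcal/mol.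

How much depends on the method? Keeping the structures of the saddle point and of the minima on both sides as B3LYP-D3(BJ)/def2-SVP gave them, the barrier in electronic energy above the reactant at its lowest located minimum in the gas phase is 6.0 kcal/mol at B3LYP-D3(BJ)/def2-SVP, 7.8 kcal/mol at PBE0-D3(BJ)/def2-TZVP, 9.2 kcal/mol at ωB97X-D/6-311+G(d,p) and 8.8 kcal/mol at ωB97M-V/def2-TZVP. What do the other two levels do against the geometry's own? Set against B3LYP-D3(BJ)/def2-SVP, PBE0-D3(BJ)/def2-TZVP//B3LYP-D3(BJ)/def2-SVP raises the barrier, counted from the reactant at its lowest located minimum, by 1.8 kcal/mol, both in electronic energy in the gas phase. Set against B3LYP-D3(BJ)/def2-SVP, ωB97X-D/6-311+G(d,p)//B3LYP-D3(BJ)/def2-SVP raises the barrier, counted from the reactant at its lowest located minimum, by 3.2 kcal/mol, both in electronic energy in the gas phase.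

Where does the step lead? The path ends at a -38.7 kcal/mol reaction energy in electronic energy between the minima at the two ends of the path at ωB97M-V/def2-TZVP//B3LYP-D3(BJ)/def2-SVP in the gas phase. The geometry's own level gives a -37.7 kcal/mol reaction energy in electronic energy between the minima at the two ends of the path at B3LYP-D3(BJ)/def2-SVP in the gas phase. The separated molecules give a -36.1 kcal/mol reaction energy in electronic energy between the separate, relaxed molecules of the two sides at ωB97M-V/def2-TZVP//B3LYP-D3(BJ)/def2-SVP in the gas phase. The blind forecast of -38.0 kcal/mol for the reaction energy in electronic energy between the separate, relaxed molecules of the two sides at ωB97M-V/def2-TZVP//B3LYP-D3(BJ)/def2-SVP in the gas phase was 1.9 kcal/mol too low, which counts as a hit.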